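In `C[c:4]1[n:3][n:2][n:5](-c2ccccc2[N+](=O)[O-])[n:7]1>>C[C:4]#[N+:7][N-:5]c1ccccc1[N+](=O)[O-].[N:3]#[N:2]`, the bonds that have to break are C4-N3 and N5-N2. As drawn, from left to right, this step is a loss of dinitrogen from a 2-substituted tetrazole to a nitrile imine.

The reactant `C[c:4]1[n:3][n:2][n:5](-c2ccccc2[N+](=O)[O-])[n:7]1` is built on a five-membered ring of one carbon and four nitrogens, running C4, N3, N2, N5, N7 and back to C4. C4 is the only ring carbon and carries a methyl group; its two ring neighbours are N3 and N7. N5 is the ring nitrogen that bears the substituent, a phenyl ring with a nitro group on the carbon next to the point of attachment; its two ring neighbours are N2 and N7. In the reactant the ring atoms carry no formal charge, the only formal charges there being those of the nitro group. The atoms N2 and N3 make up the dinitrogen molecule `N#N`, drawn with a triple bond between them. The remaining three ring atoms form the open chain of the nitrile imine `C[C:4]#[N+:7][N-:5]c1ccccc1[N+](=O)[O-]`, in the order C4, N7, N5. C4-N7 is drawn there as a triple bond, and N7 carries a formal positive charge. N5, joined to N7 by a single bond, carries a formal negative charge alongside its aryl substituent.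

Every structure stays as optimised in the gas phase; a solvent model changes the energy alone; each barrier stands above the reactant at its lowest located minimum; the level is B3LYP-D3(BJ)/def2-SVP throughout, and the kind of energy is electronic. This step's barrier stands at 33.7 kcal/mol in the gas phase and at 35.0 kcal/mol in a conductor-like polarizable continuum model of toluene: a change of +1.3 kcal/mol. Across the 274 steps counted in this class, this change of medium moves the barrier by +1.7 kcal/mol in the median; +0.6 kcal/mol to +2.0 kcal/mol covers eight of ten steps; this step belongs to those counted and lies within that span. For a further step that belongs to this class, add 1.7 kcal/mol to the value in the gas phase, and the result estimates that step's barrier in the conductor-like model of toluene, the margin being 1.1 kcal/mol, the span's greatest distance from the median; the margin tells how well the one medium's barrier can stand in for the other's, nothing on the continuum model's accuracy; the margin of this class is larger than half of its median shift (1.1 kcal/mol against 1.7 kcal/mol): in eight of ten counted steps the barrier shifts the same way, by +0.6 kcal/mol at one end and +2.0 kcal/mol at the other. Carried out on this step, the rule gives 33.7 kcal/mol plus 1.7 kcal/mol, that is 35.4 kcal/mol, while the conductor-like model of toluene gives 35.0 kcal/mol; the two lie 0.4 kcal/mol apart, inside the margin; had nothing been added, 1.3 kcal/mol would lie between the two.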